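The forecaster thought at once of the four-membered lactone ring. The step as drawn is `C/C(C(F)F)=[C:6]1/[CH2:8][C:5](=O)[O:2]1>>CC(C(F)F)=[C:6]=[O:2].O=[C:5]=[CH2:8]`. As drawn, from left to right, this step is a [2+2] cycloreversion of a 4-alkylidene beta-lactone to two ketenes. The ring holds O2, C6, C8 and C5. C5 bears the carbonyl oxygen, C8 is a methylene, and C6 carries the exocyclic double bond to the carbon with the methyl and difluoromethyl groups. The bonds C5-O2 and C8-C6 break. C8-C5 rises to a double bond, and O2-C6 rises to a double bond. One ketene is built on C6 and O2 and keeps the methyl and difluoromethyl groups, and the other is the parent ketene built on C5 and C8.

The forecaster reasoned that this lactone would be thermally robust and that splitting it would need strong heating. The forecaster thought the exocyclic double bond at C6 would partly prepare the carbon-carbon double bond character of the product ketene. The difluoromethyl group should withdraw electrons and stabilize the developing ketene, and that should trim the barrier a little. The forecaster argued that the two ring bonds would break out of step. C5-O2 was thought to be the polar bond and should lengthen first, since O2 could carry negative charge and C5 could readily flatten toward a ketene. As the nonpolar single bond, C8-C6 should lag and should be stretched only moderately. The exocyclic double bond should also relieve part of the charge separation at C6. The forecaster judged that one ring bond would be largely gone at the transition state while the forming ketene bonds would still be far from their final geometry, and that the transition state would therefore be late.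

Now to what the calculation gives. The level is PBE0-D3(BJ)/def2-SVP//B3LYP-D3(BJ)/def2-SVP in the gas phase and the energies are given in free energy (low modes after Grimme, 1 M), unless something else is named; a barrier is counted from the minimum at the reactant end of the path. The path runs in one stage. The balance of the whole step is a reaction energy in free energy (low modes after Grimme, 1 M) between the minima at the two ends of the path at PBE0-D3(BJ)/def2-SVP//B3LYP-D3(BJ)/def2-SVP in the gas phase that comes to 26.7 kcal/mol. The step demands a 46.4 kcal/mol barrier in free energy (low modes after Grimme, 1 M) above the minimum at the reactant end of the path at PBE0-D3(BJ)/def2-SVP//B3LYP-D3(BJ)/def2-SVP in the gas phase. The blind forecast of 47.0 kcal/mol for the barrier in free energy (low modes after Grimme, 1 M) above the minimum at the reactant end of the path at PBE0-D3(BJ)/def2-SVP//B3LYP-D3(BJ)/def2-SVP in the gas phase came out 0.6 kcal/mol too high, which counts as a hit.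

The geometry comes next, with the ring bonds taken one at a time. The carbon-carbon bond of the ring runs from a C8-C6 distance of 1.51 Å at the reactant end of the path to a C8-C6 distance of 1.63 Å at the transition state. The forecast of 1.85 Å for C8-C6 came out 0.22 Å too long. The carbon-oxygen bond of the ring runs from a C5-O2 distance of 1.40 Å at the reactant end of the path to a C5-O2 distance of 2.38 Å at the transition state. For this bond, the forecast of 2.25 Å for C5-O2 came out 0.13 Å too short, which counts as a hit.

By bond order is meant the Wiberg bond order in the IAO basis, by charge the IAO charge, at B3LYP-D3(BJ)/def2-SVP. The saddle point shows a bond order of 0.75 for C8-C6 at the transition state and a bond order of 0.14 for C5-O2. The two bonds headed for the ketenes carry a bond order of 1.20 for C8-C5 and a bond order of 1.46 for O2-C6. Where on the path does this structure stand? Measured against the whole change, C8-C6 stands at 25% of its change in bond order, and C5-O2 stands at 85% of its change in bond order. On average the two breaking bonds stand at 55% of their change in bond order. The blind forecast that the transition state would be late does not hold: this is a central transition state.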